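Which bonds have to be made and which broken in `c1cncc(-[c:7]2[n:8][n:10][cH:2][n:6][n:4]2)c1.[CH:1]#[CH:9]>>c1cncc([C@@:7]23[N:8]=[N:10][C@@H:2]([N:6]=[N:4]2)[CH:9]=[CH:1]3)c1`? As drawn, from left to right, this step is a Diels-Alder reaction of an azine with an alkyne. Two bonds have to be made, C7-C1 and C2-C9, and the drawing marks none as broken outright; the other changes are in the order of bonds already present. The azine `c1cncc(-[c:7]2[n:8][n:10][cH:2][n:6][n:4]2)c1` has a six-membered ring running C7, N8, N10, C2, N6, N4, with four nitrogen atoms and with its two carbon atoms opposite each other. C7 carries a pyridine ring, joined through the carbon meta to the pyridine nitrogen, and C2 carries one hydrogen. The alkyne `[CH:1]#[CH:9]` is acetylene: C1-C9 is its triple bond, and C1 and C9 each carry one hydrogen. In the product `c1cncc([C@:7]23[CH:1]=[CH:9][C@H:2]([N:6]=[N:4]2)[N:10]=[N:8]3)c1`, C1-C9, N4-N6 and N8-N10 are double bonds, while C7-N4, C7-N8, N6-C2 and N10-C2 are single bonds. C7 and C2 are the bridgeheads of a bicycle with three bridges of two atoms each, namely those three double bonds. C7 has bonds to N4, N8, C1 and the pyridine ring; C2 has bonds to N6, N10, C9 and its hydrogen. Every barrier is taken from the separated molecules; all barriers rest on electronic energies from B3LYP-D3(BJ)/def2-SVP; no structure was relaxed in a solvent model: each such model acts on the gas-phase geometries as they are. For this step a barrier of 14.3 kcal/mol in a conductor-like polarizable continuum model of acetonitrile stands beside one of 15.8 kcal/mol in the SMD (solvation model based on density) continuum model of acetonitrile: the change of model shifts the barrier by +1.5 kcal/mol. With 182 steps of this class counted, the barrier shifts by a median of +1.8 kcal/mol, in eight of ten steps by +1.3 kcal/mol to +2.3 kcal/mol; this step is one of the counted; it lies within that span. When a further step of the class is taken up, the class's rule gives that step's barrier in the SMD model of acetonitrile as the one in the conductor-like model of acetonitrile plus 1.8 kcal/mol; the margin that goes with the estimate is 0.5 kcal/mol, the span's greatest distance from the median; the margin is on the shift alone, not on how true either model is. For the step at hand, 14.3 kcal/mol plus 1.8 kcal/mol gives 16.1 kcal/mol, beside 15.8 kcal/mol computed in the SMD model of acetonitrile, a distance of 0.3 kcal/mol, inside the margin; the barrier in the conductor-like model of acetonitrile, left as it is, lies 1.5 kcal/mol from the value computed in the SMD model of acetonitrile.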